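`FC(F)(F)[C:9]1=[C:7](C(F)(F)F)[C@@:4]2(c3ccncc3)O[C@@H:5]1[CH:1]=[CH:6]2`

The bonds to break are C4-C7 and C5-C9, and the step as drawn is `FC(F)(F)[C:9]1=[C:7](C(F)(F)F)[C@@:4]2(c3ccncc3)O[C@@H:5]1[CH:1]=[CH:6]2>>FC(F)(F)[C:9]#[C:7]C(F)(F)F.c1cc(-[c:4]2o[cH:5][cH:1][cH:6]2)ccn1`. As drawn, from left to right, this step is a retro-Diels-Alder loss of an alkyne from a 7-oxanorbornadiene to a furan.

Reactant first, for my own later reference: a bicyclic molecule whose six-membered carbon ring runs C4, C7, C9, C5, C1, C6, with one oxygen bridging C4 and C5. C4 and C5 are the two bridgeheads and the reactant's two stereocentres; the furan has no stereocentre. C4 carries a pyridine ring, attached at the carbon opposite the ring nitrogen, and C5 carries a hydrogen. C7 and C9 are the alkene carbons of the two-carbon bridge, each bearing a trifluoromethyl group. C1 and C6 make up the other alkene, with a hydrogen on each.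

The product side has two molecules. One is the alkyne `FC(F)(F)[C:9]#[C:7]C(F)(F)F`, made of C9, C7 and their trifluoromethyl groups. The other is the furan `[cH:1]1[cH:5]o[c:4](-c2ccncc2)[cH:6]1`, its five-membered ring built from the oxygen, C4, C6, C1 and C5, with the pyridine ring on C4. No bond on the product side joins atoms that were apart in the reactant: each new feature is a change of order between atoms already bonded. C9-C7 rises to a triple bond. C4-C6 rises to a double bond, and C1-C5 rises to a double bond too. C6-C1 drops to a single bond.

A single level serves throughout, B3LYP-D3(BJ)/def2-SVP in the gas phase, for geometries and harmonic frequencies too; in this class one molecule becomes two; the two reaction energies told here are taken between the separate, relaxed molecules of the two sides, as the product side's energy less the reactant side's; each species counts as an ideal gas at 1 atm, 298.15 K. This step's reaction energy: 19.3 kcal/mol in electronic energy, 2.5 kcal/mol in free energy; the correction is -16.8 kcal/mol. By itself the entropy term is -15.2 kcal/mol: each of the two products has translation and rotation of its own, where the one reactant had a single share; the rest of the correction, -1.6 kcal/mol, is zero-point energy and thermal enthalpy. Whatever the class, over 8,144 computed steps in which one molecule becomes two, the largest with 24 non-hydrogen atoms, -15.1 kcal/mol is the median correction, and from -17.1 kcal/mol to -13.3 kcal/mol lie four in five; for a similar step of a class not counted here: take 15.1 kcal/mol off its electronic reaction energy; margin 2.0 kcal/mol. The margin is too narrow for some kinds of splitting, though, which take off about 18 kcal/mol. Set apart as this class, 242 counted steps show a median correction of -15.6 kcal/mol, with -17.3 kcal/mol to -14.8 kcal/mol for four in five; the step told here stands inside that range. The reaction energy in free energy of a further step of this class is estimated by its electronic reaction energy less 15.6 kcal/mol, the margin being 1.7 kcal/mol, as far as that range reaches from the median; a margin here is on the correction alone, not on the reaction energy's own accuracy. This step by the coarser rule: 4.2 kcal/mol, against 2.5 kcal/mol from the calculation, a gap of 1.7 kcal/mol, inside that rule's margin of 2.0 kcal/mol. Worked with the class's median, 19.3 kcal/mol less 15.6 kcal/mol comes to 3.7 kcal/mol, 1.2 kcal/mol from the computed 2.5 kcal/mol, inside the class's margin of 1.7 kcal/mol; on this step the class's rule is the closer of the two.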